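In `CC(C)C[C@H:5]([CH:4]=[CH2:3])[N+:8](C)(C)[O-:1]>>CC(C)C/[CH:5]=[CH:4]/[CH2:3][O:1][N:8](C)C`, C3-O1 forms. C5-N8 breaks in the same step. The step drawn here, read from left to right, is a [2,3]-Meisenheimer rearrangement of an allylic amine oxide. The reactant is an amine oxide. Its nitrogen N8 carries a formal positive charge and bears two methyl groups, the oxygen O1 with a formal negative charge, and the carbon C5. C5 is a stereocentre: besides N8 it holds a hydrogen, an isobutyl chain and a vinyl group, in which C4 is the inner carbon and C3 the terminal methylene. The atoms O1, N8, C5, C4 and C3 make up a connected chain of five atoms, with O1 and C3 at its ends. The product is an uncharged hydroxylamine ether, in which O1 links N8 and its two methyl groups to the methylene carbon C3. C5 in the product is an alkene carbon with a hydrogen and the isobutyl chain, and the stereocentre of the reactant is gone. C3-C4 drops to a single bond and C4-C5 rises to a double bond, drawn trans. Barriers are told in electronic energy, at B3LYP-D3(BJ)/def2-SVP; a solvent model enters by single points alone, on the geometries optimised in the gas phase; each barrier stands above the reactant at its lowest located minimum. For this step the calculation gives a barrier of 10.1 kcal/mol in the gas phase and of 12.5 kcal/mol in a conductor-like polarizable continuum model of toluene, a shift of +2.4 kcal/mol with the change of medium. Among the steps counted for the class, 45 in all, the median of the shifts is +2.4 kcal/mol, and +1.0 kcal/mol to +3.2 kcal/mol is the span of eight in ten; this step is one of the counted; it lies within that span. When a further step of the class is taken up, the estimate of the barrier in the conductor-like model of toluene is the value in the gas phase plus 2.4 kcal/mol, in most cases within 1.4 kcal/mol (so far does the span reach from its median); what the margin covers is the shift's spread among the counted steps, not a model's error; the margin of this class is larger than half of its median shift (1.4 kcal/mol against 2.4 kcal/mol): in eight of ten counted steps the barrier shifts the same way, by +1.0 kcal/mol at one end and +3.2 kcal/mol at the other. Put to this step, the rule gives 10.1 kcal/mol plus 2.4 kcal/mol, or 12.5 kcal/mol: to the tenth the barrier computed in the conductor-like model of toluene; without the 2.4 kcal/mol of the rule the gap is 2.4 kcal/mol.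

How often such an estimate holds was counted on some computed cases of the class; for further cases it may hold less often.

This step's gas-phase barrier is better taken from ωB97M-V/def2-TZVP, which on the same geometries gives 20.7 kcal/mol.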